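The bonds to be made and broken can be read from the atom labels of the reaction `F[C:1]F.COC(=O)[C:6]1=[CH:9]CCC1=O>>COC(=O)[C@@:6]12C(=O)CC[C@@H:9]1[C:1]2(F)F`. The step drawn here, read from left to right, is an addition of a singlet carbene to an alkene (cyclopropanation). Two bonds form, C1-C6 and C1-C9, and C1 is the carbon atom common to both. The drawing shows no bond breaking outright, and C6-C9 drops to a single bond. The molecule on the left that holds C1 is difluorocarbene, a neutral carbon atom bearing two fluorine atoms and no hydrogen. The other molecule on the left is a cyclopentenone, a five-membered ring ketone, and its ring double bond is C6-C9. C6 carries a methyl ester group and stands next to the ketone carbon of the ring. C9 carries one hydrogen atom. The right side holds a single molecule, a bicyclic ketone ester. In it, C1, C6 and C9 make up a three-membered ring, which shares the edge C6-C9 with the five-membered ring. C1 is now a ring carbon with four bonds, two of them to fluorine. C6 is a ring-fusion carbon that bears no hydrogen, and C9 is a ring-fusion carbon that bears one. Both are drawn as stereocentres, each with a stated configuration. A reaction energy here is the product side's energy less the reactant side's, taken between the separate, relaxed molecules of the two sides; everything here is at B3LYP-D3(BJ)/def2-SVP in the gas phase, the geometries and harmonic frequencies too; the class is one in which two molecules become one. A correction of +3.8 kcal/mol leads from this step's reaction energy of -49.8 kcal/mol in electronic energy to -46.0 kcal/mol with zero-point energy. The correction is a change in zero-point energy, the energy that every vibration keeps even at absolute zero: two molecules end as one, so free motion has turned into further vibrations, and the product side holds more zero-point energy. Over all 22,029 computed steps in which two molecules become one, whatever their class, none larger than 28 non-hydrogen atoms, the median correction is +4.5 kcal/mol, four in five from +3.4 kcal/mol to +5.6 kcal/mol; a step of an unknown class can go by this: add 4.5 kcal/mol to its electronic reaction energy, give or take 1.1 kcal/mol. That margin comes from the classes counted, most of them cycloadditions, and holds less often outside them. In this class by itself 134 steps are counted: a median correction of +4.0 kcal/mol, with four in five from +3.6 kcal/mol to +4.3 kcal/mol; the step told here stands inside that range. Knowing the class sharpens the estimate: add 4.0 kcal/mol to the electronic reaction energy of a further step to reach the one with zero-point energy, margin 0.4 kcal/mol, that range's farthest reach from its median; neither margin says how accurate a reaction energy is at this level: each measures the spread of the correction. On this step, by the count of molecules alone, -49.8 kcal/mol plus 4.5 kcal/mol gives -45.3 kcal/mol, 0.7 kcal/mol from the computed -46.0 kcal/mol: inside the count's margin of 1.1 kcal/mol. With the class's median instead, -49.8 kcal/mol plus 4.0 kcal/mol makes -45.8 kcal/mol, 0.2 kcal/mol away from the computed -46.0 kcal/mol, inside the class's margin of 0.4 kcal/mol; of the two the class's rule lands nearer.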